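Take the step as drawn and begin with what sits around the reacting atoms: `CC[N+:5](=[CH2:1])[CH-:6][C:7](C)=[C:3](C)[CH3:10]>>CC[N:5]([CH3:1])/[CH:6]=[C:7](/C)[C:3](C)=[CH2:10]`. You see C1, a methylene carbon, joined by a double bond to N5, and N5 carries the formal positive charge. N5 also bears an ethyl group and C6. C6 has one hydrogen and the formal negative charge, and it is joined to C7, which bears a methyl group. C7 is double-bonded to C3. C3 holds a methyl group of its own and C10, a third methyl carbon, and on C10 sits H10.

As drawn, from left to right, this step is a [1,6] shift of hydrogen from a methyl group, cis to the dipole on the far carbon of the vinyl group, to the methylene end of a vinyl azomethine ylide, giving an N-methyl-1-aminodiene.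

What has to change? One bond forms, H10-C1, and one breaks, H10-C10. Now compare the two sides of the drawing. C10-C3 rises to a double bond, and C7-C6 does too. C3-C7 drops to a single bond, and N5-C1 does too. C1 ends as a methyl group on N5. That leaves you with open questions. How long are the two bonds to H10 at the transition state? Where does that point lie between reactant and product?

Bond orders are Wiberg bond orders in the IAO basis and charges are IAO charges. Which of the two bonds to H10 has come further? The optimised saddle point has lengths of 1.53 Å for H10-C1 and 1.27 Å for H10-C10 at the transition state. The path starts from an H10-C10 distance of 1.12 Å at the reactant end of the path and closes with an H10-C1 distance of 1.11 Å at the product end of the path. Now the bond orders at the saddle point: the calculation finds a bond order of 0.34 for H10-C1 at the transition state and a bond order of 0.59 for H10-C10. H10-C1 has covered 33% of the way to its product bond order, and H10-C10 has covered 34% of the way to its product bond order. At the transition state, H10-C10 and H10-C1 are about equally far along.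

And the carbon chain? At that same point it shows a bond order of 1.26 for C10-C3 at the transition state, a bond order of 1.38 for C7-C6 and a bond order of 1.42 for C3-C7.

So where on the path are you? The transition state is early, and along the path the bonds change in one stage.

How high is the barrier? Unless something else is named, an energy here is an electronic energy at B3LYP-D3(BJ)/def2-SVP in the gas phase and a barrier is counted from the reactant at its lowest located minimum. In the calculation, with the saddle point and the minima on both sides kept as optimised at B3LYP-D3(BJ)/def2-SVP, the barrier in electronic energy above the reactant at its lowest located minimum in the gas phase comes to 3.4 kcal/mol at B3LYP-D3(BJ)/def2-SVP, 4.1 kcal/mol at B3LYP/6-31G(d), 5.6 kcal/mol at B3LYP-D3(BJ)/def2-TZVP and 6.8 kcal/mol at M06-2X/def2-TZVP.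

And where does the step end? The calculation closes it with a reaction energy of -22.1 kcal/mol at B3LYP-D3(BJ)/def2-SVP in the gas phase, in electronic energy, between the reactant and the product, each at its lowest located minimum.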